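`CS(=O)(=O)[N:4]=[S@@:9](C)[CH2:6][CH:3]=[CH2:2]`

A: Start with the groups. S9 carries a methyl group and the allyl chain through C6, and it is double-bonded to N4. N4 bears a sulfonyl group with a methyl group of its own. The allyl chain runs C6, C3, C2, with its double bond between C3 and C2.

B: And the step as drawn?

A: Here it is: `CS(=O)(=O)[N:4]=[S@@:9](C)[CH2:6][CH:3]=[CH2:2]>>CS(=O)(=O)[N:4]([CH2:2][CH:3]=[CH2:6])[S:9]C`. As drawn, from left to right, this step is a [2,3] rearrangement of an allyl sulfilimine to an N-allyl sulfenamide.

B: Which bonds change?

A: C2-N4 forms and C6-S9 breaks. C2-C3 and N4-S9 drop to single bonds, and C3-C6 rises to a double bond.

B: What would one expect from the structures alone?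

A: The forecaster reasoned that the electrons would move around one cyclic array of S9, N4, C2, C3 and C6. It expected a single transition state with no intermediate and a path in one stage.

B: And its place on the path?

A: The forecaster expected the product to lie well below the reactant, so the transition state should come early.

B: Which bond should move first?

A: The forecaster reasoned that C6-S9 would be weak and polarizable. It expected that bond to stretch ahead of the new C2-N4 bond, since nitrogen bearing the sulfonyl group should approach C2 reluctantly. The forecaster guessed a value for the barrier from the gentle warming it expected the step to need.

B: Now the calculation. What are the conventions?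

A: For the conventions, unless something else is named, an energy here is an electronic energy at B3LYP-D3(BJ)/def2-SVP in the gas phase, and a barrier is counted from the minimum at the reactant end of the path. The charges are IAO charges and the bond orders are of Wiberg's kind, in the IAO basis.

B: What do C2-N4 and C6-S9 look like on the path?

A: 24% into the stretch of the path in which the bonds change, the electronic energy at B3LYP-D3(BJ)/def2-SVP in the gas phase stands at 12.5 kcal/mol above the minimum at the reactant end of the path; C2-N4 is 2.66 Å long (bond order 0.10), C6-S9 is 2.16 Å long (0.62).

B: Where does the transition state lie?

A: The transition state comes at 47% of the stretch of the path in which the bonds change. The blind forecast that the transition state would be early holds: judged by how far the bond changes have come, the transition state is early.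

B: How high is the barrier?

A: The calculation gives a 26.4 kcal/mol barrier in electronic energy above the minimum at the reactant end of the path at ωB97M-V/def2-TZVP//B3LYP-D3(BJ)/def2-SVP in the gas phase. Beside it stands a 15.9 kcal/mol barrier in electronic energy above the minimum at the reactant end of the path at B3LYP-D3(BJ)/def2-SVP in the gas phase. The blind forecast of 22.0 kcal/mol for the barrier in electronic energy above the minimum at the reactant end of the path at B3LYP-D3(BJ)/def2-SVP in the gas phase was 6.1 kcal/mol too high.

B: Do C6-S9 and C2-N4 change together or one after the other?

A: C6-S9 is half changed at 45% of the stretch of the path in which the bonds change, while C2-N4 is half changed at 67% of that stretch. The blind forecast that C6-S9 would change before C2-N4 along the path holds: along the path C6-S9 changes before C2-N4.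

B: In how many stages does the path run?

A: The forecast that the path would run in one stage holds: along the path the bonds change in one stage.

B: Where do C2-N4 and C6-S9 stand at the close of that stretch?

A: 99% into the stretch of the path in which the bonds change, the electronic energy at B3LYP-D3(BJ)/def2-SVP in the gas phase stands at 5.4 kcal/mol below the minimum at the reactant end of the path; C2-N4 is 1.56 Å long (bond order 0.90), C6-S9 is 2.88 Å long (0.03). The point at 99% of that stretch is not the path's end: its energy stands 17.2 kcal/mol above the minimum at the product end of the path. The step comes out with a -22.6 kcal/mol reaction energy in electronic energy between the minima at the two ends of the path at B3LYP-D3(BJ)/def2-SVP in the gas phase. A basis as small as def2-SVP describes oxidised sulfur poorly. With the geometries unchanged, a better level, ωB97M-V/def2-TZVP, gives this step a reaction energy of -15.4 kcal/mol.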